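Look at the two partners as drawn. In `COC(=O)[N:6]=[N+:3]=[N-:5]` the ester group sits directly on N6, N3 stands in the middle of the chain, and N5 at the open end bears no group at all. In `C[C:9](C1OCCO1)=[CH2:7]` the double bond joins C7 and C9. C7 is a bare methylene end, while C9 bears a methyl group and a ring of five atoms holding two oxygens.

How many ways can these two meet? Each partner has two reacting ends, so you can write down two pairings from the drawings alone. In one pairing, N6-C9 and N5-C7 form, and you get `COC(=O)[N:6]1[N:3]=[N:5][CH2:7][C@:9]1(C)C1OCCO1`; we call this the substituted carbon at substituted nitrogen path. In the other pairing, N6-C7 and N5-C9 form, and you get `COC(=O)[N:6]1[CH2:7][C@@:9](C)(C2OCCO2)[N:5]=[N:3]1`; this is the substituted carbon at terminal nitrogen path. On both paths C7-C9 drops to a single bond and N6-N3 drops to a single bond. Each product holds a new ring of five atoms, and the methyl group and the ring with two oxygens stay together on C9.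

What would you expect from the structures alone? The forecaster reasoned that the ester group on N6 would pull electron density out of the azide and lower its empty orbital. It reasoned that the filled orbital of the alkene would have its larger lobe on C7 and that C9 would carry a partial positive charge stabilised by its two groups. The forecaster thought that the empty orbital of the azide would have its larger end lobe on N5. Matching the large lobes should pair N5 with C7 and N6 with C9. The forecaster judged that placing C9 beside the ester-bearing nitrogen would carry a penalty that should narrow the difference and should not reverse it. The forecaster expected that the substituted carbon at substituted nitrogen path would have the lower barrier, and it guessed a size for that gap.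

What follows is electronic energy at ωB97M-V/def2-TZVP on geometries from B3LYP-D3(BJ)/def2-SVP in the gas phase, with each barrier counted from the separated molecules, wherever nothing else is named. On the order of the two barriers, the blind forecast that the substituted carbon at substituted nitrogen path would have the lower barrier holds: the barrier in electronic energy above the separated molecules at ωB97M-V/def2-TZVP//B3LYP-D3(BJ)/def2-SVP in the gas phase on the substituted carbon at terminal nitrogen path, 20.5 kcal/mol, is higher than that on the substituted carbon at substituted nitrogen path, 18.6 kcal/mol. The blind forecast of 2.0 kcal/mol for the gap by which the substituted carbon at substituted nitrogen path would lie below the other, both barriers taken in electronic energy above the separated molecules at ωB97M-V/def2-TZVP//B3LYP-D3(BJ)/def2-SVP in the gas phase, came out 0.1 kcal/mol too large, which counts as a hit.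

Now walk each path to its saddle point. How do the forming bonds stand there? Start with the pairing of N5 and C7: N5-C7 at the transition state of the substituted carbon at substituted nitrogen path, 2.13 Å, is shorter than N6-C9, 2.22 Å. In the rival pairing, N6-C7 at the transition state of the substituted carbon at terminal nitrogen path, 2.17 Å, and N5-C9, 2.17 Å, are about the same.

How far have those bonds come? To answer that you need one convention: bond orders are Wiberg bond orders in the IAO basis, at B3LYP-D3(BJ)/def2-SVP. The two forming bonds have made 32% of their change in bond order on average at the transition state of the substituted carbon at substituted nitrogen path. The two forming bonds have made 33% of their change in bond order on average at the transition state of the substituted carbon at terminal nitrogen path. And where do the two saddle points stand along their paths? The transition state is early in both paths.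

Which path does the calculation put in front? The substituted carbon at substituted nitrogen path is favoured over the substituted carbon at terminal nitrogen path, of the paths computed. As for the gap, the barrier in electronic energy above the separated molecules at ωB97M-V/def2-TZVP//B3LYP-D3(BJ)/def2-SVP in the gas phase of the substituted carbon at terminal nitrogen path lies 1.9 kcal/mol above that of the substituted carbon at substituted nitrogen path.

What sets the two saddle points apart? Take the mean progress of the forming bonds: the mean share of their change in bond order that the two forming bonds have made at the transition state of the substituted carbon at substituted nitrogen path, 32%, and that at the transition state of the substituted carbon at terminal nitrogen path, 33%, are about the same. Next, look at the balance between the two forming bonds: the synchronicity at the transition state of the substituted carbon at substituted nitrogen path, 0.84, is smaller than that at the transition state of the substituted carbon at terminal nitrogen path, 0.97. Does the product side separate the paths? The reaction energy in electronic energy between the separate, relaxed molecules of the two sides at ωB97M-V/def2-TZVP//B3LYP-D3(BJ)/def2-SVP in the gas phase on the substituted carbon at substituted nitrogen path, -34.5 kcal/mol, and that on the substituted carbon at terminal nitrogen path, -34.5 kcal/mol, are about the same. Now compare the two barriers once more in a second set of numbers: the barrier in electronic energy above the separated molecules at B3LYP-D3(BJ)/def2-SVP in the gas phase on the substituted carbon at substituted nitrogen path, 11.3 kcal/mol, is lower than that on the substituted carbon at terminal nitrogen path, 13.2 kcal/mol.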